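A sceptic asks what is actually on the page before asking for any number. Start at the reactant end of the path, with the reaction as drawn: `C[C:9]1(/[C:6](=[CH:8]/N)[NH2:3])CC1N>>C[C:9]1([CH:8](N)[C-:6]=[NH2+:3])CC1N`.

The left-hand structure holds a three-membered ring made of carbons only. One ring carbon, C9, bears a methyl group and the open-chain carbon C6. A second ring carbon bears an amino group, and the third is a methylene. C6 carries the amino nitrogen N3 and is doubly bonded to C8, which bears a further amino group and one hydrogen.

Now the right-hand structure. C9 is still in the ring, but it is bonded to C8 and no longer to C6. C6 is drawn with a formal negative charge and N3 with a formal positive charge, and a double bond joins the two. So the ring carbon has moved from one end of the old double bond to the other. Read as drawn, C9-C8 forms and C9-C6 breaks. C6-N3 rises to a double bond, and C6-C8 drops to a single bond.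

The drawing leaves the rest open, and each open point needs its own answer. How high does the path climb? Where along it does the transition state lie? Do C9-C8 and C9-C6 change together, or one after the other? Does the path pass through one stage or several?

Any number needs its terms fixed beforehand. For the energies, barriers are counted from the minimum at the reactant end of the path; unless something else is named they are given in electronic energy, in the gas phase, at B3LYP-D3(BJ)/def2-SVP. For the bonds, by bond order is meant the Wiberg bond order in the IAO basis.

What has to be inspected is the distance from C9 to each of its two neighbours in the shift, C8 and C6. At 49% of the stretch of the path in which the bonds change the electronic energy at B3LYP-D3(BJ)/def2-SVP in the gas phase is 65.9 kcal/mol above the minimum at the reactant end of the path, with C9-C8 at 1.97 Å (bond order 0.38), C9-C6 at 1.85 Å (0.53).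

Is this the summit? The summit has a place of its own: the transition state lies at 56% of the stretch of the path in which the bonds change. How should that place be judged? Judged by how far the bond changes have come, the transition state is central. And how high is it? The climb to that saddle point comes out as a 66.9 kcal/mol barrier in electronic energy above the minimum at the reactant end of the path at B3LYP-D3(BJ)/def2-SVP in the gas phase, set beside a 66.5 kcal/mol barrier in electronic energy above the minimum at the reactant end of the path at ωB97M-V/def2-TZVP//B3LYP-D3(BJ)/def2-SVP in the gas phase.

Next come the two bonds, one at a time. Where on the stretch does each reach the midpoint of its change? C9-C8 is half changed at 56% of the stretch of the path in which the bonds change, and C9-C6 is half changed at 51% of that stretch. And the profile as a whole? The path has a single stage.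

One place remains to inspect, the far edge of the stretch, and the same two distances are the thing to read there. At 100% of the stretch of the path in which the bonds change the electronic energy at B3LYP-D3(BJ)/def2-SVP in the gas phase is 46.9 kcal/mol above the minimum at the reactant end of the path, with C9-C8 at 1.59 Å (bond order 0.90), C9-C6 at 2.28 Å (0.06). The point at 100% of that stretch is not the path's end: its energy stands 9.5 kcal/mol above the minimum at the product end of the path. The calculation gives a reaction energy of 37.4 kcal/mol in electronic energy between the minima at the two ends of the path at B3LYP-D3(BJ)/def2-SVP in the gas phase.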